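`CC(C)(C)[C:3](/[CH:7]=[CH:2]\[CH:6]=[CH2:1])=[O:8]`

Which bonds have to be made and broken at C1, C2, C3, C6, C7 and O8 in `CC(C)(C)[C:3](/[CH:7]=[CH:2]\[CH:6]=[CH2:1])=[O:8]>>CC(C)(C)[C:3]1=[CH:7][CH:2]=[CH:6][CH2:1][O:8]1`?

As drawn, from left to right, this step is a 6 pi electrocyclic ring closure.

What is the reactant? It is the open-chain ketone `[CH2:1]=[CH:6]/[CH:2]=[CH:7]\[C:3](=[O:8])C(C)(C)C`. The carbonyl carbon C3 is double-bonded to O8, and a chain of four carbons runs from C3 through C7, C2 and C6 to C1. C7 and C2 share a double bond, C6 and C1 share a second one, and a single bond joins C2 to C6. C3 and C6 stand cis across the double bond between C7 and C2.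

What sits at the reacting atoms? C3 carries a tert-butyl group. C7, C2 and C6 carry one hydrogen each, and C1 is a methylene end with two hydrogens. O8 carries nothing beyond its bond to C3.

Which bonds change? No atom enters or leaves, so reactant and product are isomers. C1-O8 is the one new bond, and it joins the methylene end of the chain to the carbonyl oxygen. No bond breaks. C3-O8 drops to a single bond. C1-C6 drops to a single bond, and so does C2-C7. C6-C2 rises to a double bond, and C7-C3 rises to a double bond.

What is new in the product? `CC(C)(C)[C:3]1=[CH:7][CH:2]=[CH:6][CH2:1][O:8]1` holds a six-membered ring with O8 as its one oxygen atom. C1 now bears O8 beside its two hydrogens, and O8 links C1 to C3, which still bears the tert-butyl group.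

Electronic energies in the gas phase, barriers from the reactant at its lowest located minimum; both levels on geometries from B3LYP-D3(BJ)/def2-SVP.

The barrier of this step: 21.8 kcal/mol at B3LYP-D3(BJ)/def2-SVP; 22.3 kcal/mol at B3LYP-D3(BJ)/def2-TZVP; the move, +0.5 kcal/mol.

Over 171 steps of the class, computed alike, that change has a median of +0.6 kcal/mol; its middle eight tenths run from +0.1 kcal/mol to +1.0 kcal/mol: this step lies inside that span.

For a next step of this class computed alike: add the class's median to the barrier at B3LYP-D3(BJ)/def2-SVP and allow for 0.5 kcal/mol: so near the sum came to the barrier at B3LYP-D3(BJ)/def2-TZVP in eight of ten or more of these steps.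

Tried on this step: 22.4 kcal/mol expected, 22.3 kcal/mol found at B3LYP-D3(BJ)/def2-TZVP: off by 0.1 kcal/mol, inside the allowance.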